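Which bonds have to be made and broken in `COC(=O)[c:6]1c(=O)o[cH:8][cH:3][cH:9]1.C[Se][CH:4]=[CH2:1]>>COC(=O)[C@:6]12C(=O)O[C@H:8]([CH:3]=[CH:9]1)[CH2:1][C@@H:4]2[Se]C`?

Two bonds have to be made: C6-C4 and C8-C1. As drawn, from left to right, this step is a Diels-Alder reaction of a 2-pyrone with an alkene. The pyrone is a six-membered ring of C6, C9, C3, C8, a ring oxygen and a carbonyl carbon, drawn with double bonds at C6-C9 and C3-C8. The alkene is methyl vinyl selenide, whose double bond C4-C1 carries a methylseleno group and one hydrogen on C4 and two hydrogens on C1. At C6 of the pyrone sit a methyl ester group and the ring carbonyl carbon, and C8 carries one hydrogen and the ring oxygen. C6-C4 joins the ester-bearing ring carbon to the selenium-bearing alkene carbon, and C8-C1 joins the oxygen-bearing ring carbon to the methylene end of the alkene. The drawing breaks no bond outright. C6-C9 drops to a single bond, C3-C8 drops to a single bond and C4-C1 drops to a single bond, while C9-C3 rises to a double bond. The product is a bicyclic lactone with C6 and C8 as its bridgeheads, linked by three bridges of two atoms each: C9 and C3 with their double bond, C4 and C1, and the carbonyl carbon with the ring oxygen. The product is drawn with defined stereochemistry at C6, C8 and C4.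

One set of geometries, optimised at B3LYP-D3(BJ)/def2-SVP, serves both levels; reaction energies are differences between the separate, relaxed molecules of the two sides; the comparison is of electronic energies in the gas phase. This step's reaction energy reads -26.5 kcal/mol at B3LYP-D3(BJ)/def2-SVP and -19.5 kcal/mol at B3LYP-D3(BJ)/def2-TZVP; that is a shift of +7.0 kcal/mol. Within the class, over 317 counted steps, the shift has its median at +7.0 kcal/mol; +6.2 kcal/mol to +8.4 kcal/mol holds eight of ten; this step is among those counted and lies inside that span. For a further step in this class, the reaction energy at B3LYP-D3(BJ)/def2-TZVP is estimated as the one at B3LYP-D3(BJ)/def2-SVP plus 7.0 kcal/mol; the margin is 1.4 kcal/mol (how far the span above reaches from its median); such a margin covers the move from one level to the other and says nothing of the error left at the second. Worked on this step, -26.5 kcal/mol plus 7.0 kcal/mol makes -19.5 kcal/mol: the value at B3LYP-D3(BJ)/def2-TZVP, to the tenth. For steps of this kind the more reliable ωB97M-V/def2-TZVP puts the reaction energy about 12 kcal/mol lower than B3LYP-D3(BJ)/def2-TZVP does, which would make it about -32 kcal/mol for this step.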